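`COC(=O)[CH:7]=[C:6](C)C.C[C:2](=[O:1])[O:10][OH:8]`

Take the bonds C7-O8, C6-O8, H8-O1, O8-H8 and O8-O10, and read them off the reaction as drawn: `COC(=O)[CH:7]=[C:6](C)C.C[C:2](=[O:1])[O:10][OH:8]>>COC(=O)[C@@H:7]1[C:6](C)(C)[O:8]1.C[C:2]([OH:1])=[O:10]`.

What are the two partners? On the left you have the unsaturated ester `COC(=O)[CH:7]=[C:6](C)C`, with its double bond between C7 and C6. C7 carries one hydrogen and the methyl ester group, and C6 carries two methyl groups. Beside it stands the peroxy acid `C[C:2](=[O:1])[O:10][OH:8]`, a chain you can walk along: O1 is double-bonded to C2, C2 is joined to O10, O10 is joined to O8, and O8 holds H8.

Which oxygen goes to the double bond? Look at the epoxide `COC(=O)[C@H:7]1[O:8][C:6]1(C)C`. It holds a three-membered ring of C7, C6 and O8, and O8 is the atom from the end of the chain. So C7-O8 forms, C6-O8 forms, and C7-C6 drops to a single bond. The ester gains one oxygen atom, and the peroxy acid gives it up.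

What has to give way at O8? The atom keeps neither of its old neighbours, so O8-O10 breaks and O8-H8 breaks. And where does H8 go? It lands on O1, so H8-O1 forms. That leaves the carboxylic acid `C[C:2](=[O:10])[OH:1]`. Now follow its two oxygens: C2-O1 drops to a single bond, and O10-C2 rises to a double bond. The ester group on C7 and the two methyl groups on C6 pass into the epoxide as drawn.

Now count with me: three bonds form, two bonds break, and three others change order. The calculation carries all of this through one saddle point, in the same step. How high does that saddle point stand?

Each number in a solvent rests on single points at the gas-phase geometries, in electronic energy at B3LYP-D3(BJ)/def2-SVP, and is set against the gas phase; the barrier is counted from the complex of the two partners; up to 0.5 kcal/mol counts as about the same. The calculation gives this step a barrier of 19.2 kcal/mol in the gas phase. Acetonitrile lowers the barrier by 2.2 kcal/mol in the conductor-like model and lowers it by 1.6 kcal/mol in SMD. Toluene lowers the barrier by 1.2 kcal/mol in the conductor-like model and lowers it by 0.8 kcal/mol in SMD. C2 keeps its methyl group on both sides of the arrow. In the conductor-like model the barrier comes out 1.0 kcal/mol lower in acetonitrile than in toluene. The charges are IAO charges. The named atoms are, as drawn, C7 and C6 of the ester's double bond and C2, O1, O10, O8 and H8 of the peroxy acid; at them C7-O8, C6-O8 and H8-O1 form, O8-H8 and O8-O10 break, and C7-C6, C2-O1 and O10-C2 change order. Signs aside, the named atoms bear 0.25 e more charge at the transition state than at the reactant end of the path. In every 100 steps computed alike whose named atoms bear over 0.10 e more charge, signs aside, at the transition state, acetonitrile in the conductor-like model lowers the barrier in 62, raises it in 17 and leaves it about the same in 21: this step belongs to the 62 with the lower barrier; in SMD acetonitrile lowers this step's barrier.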